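Start with the ring of atoms in which the bonds change, and look at the step that holds it: `CC[c:6]1o[cH:7][cH:5][cH:2]1.c1coc(C[CH:3]=[O:9])c1>>CC[C@@:6]12O[C@@H:7]([CH:5]=[CH:2]1)[C@@H:3](Cc1ccco1)[O:9]2`. At the saddle point the reacting atoms form a ring of six: C6, C2, C5, C7, C3 and O9. The transition state is endo.

What can you read off the drawing? On the left you have two molecules. One is a furan with an ethyl group on C6, and C7 is the other ring carbon next to the ring oxygen. The other is an aldehyde, with C3 doubly bonded to O9, and C3 also carries a methylene group that leads to a second furan ring. Which bonds are new? C7-C3 forms, and C6-O9 forms. What happens to the rest of the ring? C3-O9 drops to a single bond, C7-C5 and C2-C6 each drop to a single bond, and C5-C2 rises to a double bond. The step drawn here, read from left to right, is a hetero-Diels-Alder reaction of a diene with a heterodienophile.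

The saddle point and the minima on both sides were optimised at B3LYP-D3(BJ)/def2-SVP, and every other level in this case is a single point on those structures. How high does the saddle point stand? And how far does that number differ from level to level? Let us fix the convention: the level is B3LYP-D3(BJ)/def2-SVP in the gas phase, the energies are given in electronic energy and a barrier is counted from the separated molecules, unless something else is named.

Take the shifts now, one basis set after the other. Going from B3LYP-D3(BJ)/def2-SVP to M06-2X/6-311+G(d,p)//B3LYP-D3(BJ)/def2-SVP, in electronic energy in the gas phase, raises the barrier, counted from the separated molecules, by 1.1 kcal/mol. Next, going from B3LYP-D3(BJ)/def2-SVP to M06-2X/6-31G(d)//B3LYP-D3(BJ)/def2-SVP, in electronic energy in the gas phase, moves the barrier, counted from the separated molecules, by 0.8 kcal/mol: the two values count as about the same.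

And the barriers themselves? The optimised structures, at the level of their own optimisation, have a barrier that comes to 17.7 kcal/mol above the separated molecules, in electronic energy at B3LYP-D3(BJ)/def2-SVP in the gas phase. The first of the single points has a barrier that comes to 18.8 kcal/mol above the separated molecules, in electronic energy at M06-2X/6-311+G(d,p)//B3LYP-D3(BJ)/def2-SVP in the gas phase. The second of them has a barrier that comes to 16.9 kcal/mol above the separated molecules, in electronic energy at M06-2X/6-31G(d)//B3LYP-D3(BJ)/def2-SVP in the gas phase.

What about the two ends of the step, with the new ring closed on the right? In the same order of levels, the calculation starts with a 1.5 kcal/mol reaction energy between the separate, relaxed molecules of the two sides, in electronic energy at B3LYP-D3(BJ)/def2-SVP in the gas phase. Next comes a -2.5 kcal/mol reaction energy between the separate, relaxed molecules of the two sides, in electronic energy at M06-2X/6-311+G(d,p)//B3LYP-D3(BJ)/def2-SVP in the gas phase. The remaining single point gives a -6.0 kcal/mol reaction energy between the separate, relaxed molecules of the two sides, in electronic energy at M06-2X/6-31G(d)//B3LYP-D3(BJ)/def2-SVP in the gas phase.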